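Notes to self, starting at the reactant end of the path, with the reaction as drawn: `C[C:8](=O)[O:3]/[C:1](C)=[CH:2]\[C:7](C1OCCO1)=[O:6]>>C[C:8](=O)[O:6]/[C:7](C1OCCO1)=[CH:2]\[C:1](C)=[O:3]`.

Read the left side atom by atom. C1 carries a methyl group and O3, and a double bond joins it to C2. C2 is bonded to C7, and C7 holds O6 as a carbonyl oxygen. The other substituent there is a five-membered ring with two oxygens in it. O3 is also bonded to C8, the carbonyl carbon of an acyl group, and C8 has its own carbonyl oxygen and a methyl group.

Now the right side. C8 is bonded to O6, O3 is a carbonyl oxygen on C1, and the carbon-carbon double bond joins C7 and C2.

Going through the changes: O6-C8 forms and O3-C8 breaks. C7-C2 rises to a double bond, and C1-O3 rises to a double bond. O6-C7 drops to a single bond, and C2-C1 drops to a single bond.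

The step drawn here, read from left to right, is a 1,5-shift of an acyl group between the two oxygens of an enol ester of a 1,3-dicarbonyl compound.

C8 is bonded to O3 on the left and to O6 on the right, and it is the atom to keep in view.

For the numbers in these notes, energies are given in electronic energy at B3LYP-D3(BJ)/def2-SVP in the gas phase, unless something else is named, and a barrier is counted from the minimum at the reactant end of the path. Also for later: the bond orders are of Wiberg's kind, in the IAO basis and the charges are IAO charges.

Now the two bonds on C8, O6-C8 and O3-C8. At 26% of the stretch of the path in which the bonds change the electronic energy at B3LYP-D3(BJ)/def2-SVP in the gas phase is 6.8 kcal/mol above the minimum at the reactant end of the path, with O6-C8 at 2.08 Å (bond order 0.15), O3-C8 at 1.47 Å (0.82).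

Where does the transition state lie? The transition state comes at 49% of the stretch of the path in which the bonds change. Judged by how far the bond changes have come, the transition state is central.

How many stages does the path have? The path has a single stage.

How high is the climb to that saddle point? The calculation gives a barrier in electronic energy above the minimum at the reactant end of the path at B3LYP-D3(BJ)/def2-SVP in the gas phase that comes to 12.9 kcal/mol. Beside it stands a barrier in electronic energy above the minimum at the reactant end of the path at ωB97M-V/def2-TZVP//B3LYP-D3(BJ)/def2-SVP in the gas phase that comes to 14.6 kcal/mol.

Do O3-C8 and O6-C8 change together or one after the other? O3-C8 is half changed at 48% of the stretch of the path in which the bonds change, and O6-C8 is half changed at 51% of that stretch.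

Back to C8 and its two oxygens, O6 and O3. At 50% of the stretch of the path in which the bonds change the electronic energy at B3LYP-D3(BJ)/def2-SVP in the gas phase is 12.9 kcal/mol above the minimum at the reactant end of the path, with O6-C8 at 1.73 Å (bond order 0.48), O3-C8 at 1.75 Å (0.46). At 50% of that stretch the path is not yet at its end: the energy there lies 15.0 kcal/mol above the minimum at the product end of the path. For the step as drawn, the calculation finds a -2.1 kcal/mol reaction energy in electronic energy between the minima at the two ends of the path at B3LYP-D3(BJ)/def2-SVP in the gas phase.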